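The forecaster could see the two drawn structures, the list of bonds that change, and the level and medium asked for; no energy, length or bond order of the calculation was available to it. The reactant is `[H]/N=[C:9](/N)[NH:5][C:2](N)=[C:6](C)C` and the product is `[H]/N=[C:9](/N)[C:6](C)(C)/[C:2](N)=[N:5]/[H]`. In the reactant, C9 carries an imino nitrogen and an amino group and is joined to N5. N5 bears a hydrogen and is joined to C2, which carries an amino group of its own and is drawn with a double bond to C6. C6 bears two methyl groups. In the product, C9 is attached to C6, which now has four carbon neighbours, and N5 keeps its hydrogen while being joined to C2 alone. One bond forms and one bond breaks. C9-C6 forms. N5-C9 breaks. As drawn, N5-C2 rises to a double bond and C2-C6 drops to a single bond. The group at C9 thus moves from one end of the three-atom unit N5, C2, C6 to the other, and the reacting atoms form a ring of four atoms at the transition state.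

From these structures the forecaster reasoned that a shift through four centres is poorly matched in its orbitals and should carry a large barrier unless it is strongly polarised. It reasoned that the two nitrogens on C9 could stabilise positive character there as the bond to N5 stretches, and that C6 should be nucleophilic through the push from N5. The forecaster thought that the methyl groups on C6 would add electron release. Against this, the forecaster judged the reacting geometry to be unfavourable and the breaking carbon-nitrogen bond to be rather strong, so it expected a barrier only somewhat lowered by the push-pull character. For the geometry, the forecaster pictured C9 bridging N5 and C6 with both partial bonds long. It expected the forming bond to be the longer of the two, since carbon-carbon bonds should exceed carbon-nitrogen bonds in length. The forecaster assumed a roughly thermoneutral reaction and a symmetric bridge, so it expected a central transition state.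

The geometry comes first. In the calculation, the path runs in one stage. The forming contact can be followed from the saddle point to the product: the optimised structures have a C9-C6 distance of 2.09 Å at the transition state and a C9-C6 distance of 1.56 Å at the product end of the path. On this contact, the blind forecast of 2.15 Å for C9-C6 at the transition state was 0.06 Å too long, which counts as a hit. The breaking bond starts with an N5-C9 distance of 1.40 Å at the reactant end of the path and shows an N5-C9 distance of 1.56 Å at the transition state. The forecast of 1.95 Å for N5-C9 was 0.39 Å too long.

How much bonding stands behind these lengths is a matter of bond orders, and here the charges are IAO charges and the bond orders are of Wiberg's kind, in the IAO basis, at B3LYP-D3(BJ)/def2-SVP. The saddle point has a C9-C6 bond order of 0.41 at the transition state and an N5-C9 bond order of 0.77. The two bonds of the three-atom unit appear there with an N5-C2 bond order of 1.45 and a C2-C6 bond order of 1.05. Expressed as progress, C9-C6 has covered 44% of the way to its product bond order, and N5-C9 has covered 29% of the way to its product bond order. For the pair, the two forming and breaking bonds have made 36% of their change in bond order on average. As to where the saddle point lies along the path, the blind forecast that the transition state would be central does not hold: the transition state is early.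

The charges on the three atoms at the ends of the forming and breaking bonds can be set side by side at the two places. The calculation has C9 with a charge of 0.34 e at the reactant end of the path and C9 with a charge of 0.34 e at the transition state. For the nitrogen it finds N5 with a charge of -0.35 e at the reactant end of the path and N5 with a charge of -0.32 e at the transition state. The carbon that bears the methyl groups appears as C6 with a charge of -0.07 e at the reactant end of the path and C6 with a charge of -0.18 e at the transition state.

The energies remain, and what follows is electronic energy at ωB97M-V/def2-TZVP on geometries from B3LYP-D3(BJ)/def2-SVP in the gas phase wherever nothing else is named, with each barrier counted from the minimum at the reactant end of the path. The two ends of the path are separated by a reaction energy of -6.3 kcal/mol in electronic energy between the minima at the two ends of the path at ωB97M-V/def2-TZVP//B3LYP-D3(BJ)/def2-SVP in the gas phase. At this level, the reaction is more downhill than the roughly thermoneutral one that the forecaster assumed. The height of the saddle point was evaluated with three functionals on the same geometries. One of them yields a 63.5 kcal/mol barrier in electronic energy above the minimum at the reactant end of the path at B3LYP-D3(BJ)/def2-SVP in the gas phase. A second yields a 66.6 kcal/mol barrier in electronic energy above the minimum at the reactant end of the path at M06-2X/def2-TZVP//B3LYP-D3(BJ)/def2-SVP in the gas phase. The third yields a 64.6 kcal/mol barrier in electronic energy above the minimum at the reactant end of the path at ωB97M-V/def2-TZVP//B3LYP-D3(BJ)/def2-SVP in the gas phase. The blind forecast of 38.0 kcal/mol for the barrier in electronic energy above the minimum at the reactant end of the path at ωB97M-V/def2-TZVP//B3LYP-D3(BJ)/def2-SVP in the gas phase was 26.6 kcal/mol too low.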